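`C[C:1]1(C)[CH2:9][O:2][C@@H:4]1C`

Bonds to sort out by label: C4-C1, O2-C9, C9-C1 and C4-O2, all in `C[C:1]1(C)[CH2:9][O:2][C@@H:4]1C>>C[CH:4]=[O:2].C[C:1](C)=[CH2:9]`. A class here gathers steps in which the same bonds change; in this step a carbon-carbon bond breaks, a carbon-oxygen bond breaks, a carbon-carbon single bond becomes a double bond and a carbon-oxygen single bond becomes a double bond; its fellow members are steps that start from one molecule, from two public data sets, recomputed here. Of a structure only the changing bonds, and which of them have an atom in common, decide on membership; 9 non-hydrogen atoms is the largest member's size.

The reactant is an oxetane, a saturated ring of four atoms that runs O2, C4, C1, C9 and closes back on O2, with three methyl groups on it. C4 bears one of those methyl groups and one hydrogen, and it is the one stereocentre in the drawing. C1 is the quaternary carbon: two methyl groups, plus its ring bonds to C4 and C9. C9 is a methylene between C1 and O2. O2 has its two ring bonds, to C4 and C9, and everything is neutral. Now the changes. C4-C1 breaks and O2-C9 breaks, so the ring comes apart into two molecules. C4-O2 rises to a double bond: C4 is now the carbonyl carbon of acetaldehyde, bearing oxygen, methyl and hydrogen. C9-C1 rises to a double bond as well, and isobutene is the result: C1 bears its two methyl groups and C9 is the methylene end. At the saddle point the reacting atoms form a ring of four atoms.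

Gas phase, electronic energies, barriers from the minimum at the reactant end of the path; the geometries come from B3LYP-D3(BJ)/def2-SVP. From M06-2X/def2-TZVP to ωB97M-V/def2-TZVP this step's barrier goes from 67.8 kcal/mol to 66.8 kcal/mol: by -1.0 kcal/mol. Its class, 99 steps computed alike, has a median of -0.9 kcal/mol for that change, with eight of ten from -1.5 kcal/mol to +0.7 kcal/mol: this step lies inside that span. The class moves by -0.9 kcal/mol in the median, by less than its allowance; on a single step the median may help or not; the barrier at ωB97M-V/def2-TZVP of a next step computed alike is estimated by its barrier at M06-2X/def2-TZVP with the class's median added, give or take 1.6 kcal/mol: eight of ten or more of the counted steps lay inside. If nothing is added, this step's barrier at M06-2X/def2-TZVP is 1.0 kcal/mol off the one at ωB97M-V/def2-TZVP; with the median added the sum reads 66.9 kcal/mol and misses by 0.1 kcal/mol: within the allowance. This step is itself among the 99 steps counted.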